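`C[C:3]1=[C:2](c2cccc(C#N)c2)[C@@H:7]2CC[C@H:9]1[C:1]2=[O:4]`

Start with the atoms that react, and you can read them straight from the drawing. C1 is a ketone carbon, double-bonded to O4, and its two carbon neighbours are C7 and C9. What sits on those two? Each carries one hydrogen, and a chain of two methylene groups links C7 to C9. Next to C7 stands C2, which bears a phenyl ring with a cyano group meta to the point of attachment. Next to C9 stands C3, which bears a methyl group, and C2 and C3 share a double bond.

Take the step as drawn: `C[C:3]1=[C:2](c2cccc(C#N)c2)[C@@H:7]2CC[C@H:9]1[C:1]2=[O:4]>>C[C:3]1=[CH:9]CC[CH:7]=[C:2]1c1cccc(C#N)c1.[C-:1]#[O+:4]`. The step drawn here, read from left to right, is a cheletropic loss of carbon monoxide from a cyclic ketone to a diene.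

What are you looking at on each side? The reactant is a bicyclic ketone: a six-membered carbon ring spanned by a one-carbon carbonyl bridge. On the right stand two molecules. One is the diene, a six-membered carbon ring with two double bonds. The other is carbon monoxide, which holds C1 and O4 and is drawn with a triple bond, a formal minus charge on C1 and a formal plus charge on O4.

Which bonds are gone? C7-C1 breaks and C9-C1 breaks, and C1 then has no bond to any other carbon. And what is new on the product side? C7-C2 rises to a double bond, C3-C9 rises to a double bond, and C2-C3 drops to a single bond. C7 and C9 are the two ends of the diene, C2 and C3 its inner carbons.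

Only the level of the energy changes: the geometries are those of B3LYP-D3(BJ)/def2-SVP; each reaction energy is taken between the separate, relaxed molecules of the two sides; all energies are electronic energies in the gas phase. The reaction energy of this step is 13.7 kcal/mol at B3LYP-D3(BJ)/def2-SVP, 9.7 kcal/mol at ωB97M-V/def2-TZVP: a shift of -4.0 kcal/mol. Within the class, over 454 counted steps, shifts run from -6.5 kcal/mol to -3.4 kcal/mol in eight cases of ten, with a median of -4.6 kcal/mol; this step is among those counted and lies inside that span. For a further step of this class, the class's rule gives its reaction energy at ωB97M-V/def2-TZVP as the one at B3LYP-D3(BJ)/def2-SVP less 4.6 kcal/mol, give or take 1.9 kcal/mol, as far as that span reaches from the median; such a margin covers the move from one level to the other and says nothing of the error left at the second. Worked on this step, 13.7 kcal/mol less 4.6 kcal/mol makes 9.1 kcal/mol, against 9.7 kcal/mol at ωB97M-V/def2-TZVP, 0.6 kcal/mol away, inside the margin.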